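`[O:3]=[CH2:9].CN(N)[CH:6](C)[NH2:4]`

The forecaster thought first of C6 and of the hydrogen H6 that it carries. It reasoned that a carbon flanked by two nitrogen atoms should give up this hydrogen in a hydride-like way. The forecaster pictured the small carbonyl partner as a willing taker of H6 at C9, and it expected H4 from N4 to answer the charge that would build up on O3.

What can be read off the drawn structures? The reactants are `[O:3]=[CH2:9]` and `CN(N)[CH:6](C)[NH2:4]`, the products `[OH:3][CH3:9]` and `[H]/[N:4]=[C:6](\C)N(C)N`. Between the two sides C9-H6 forms and O3-H4 forms, while C6-H6 breaks and N4-H4 breaks. C6-N4 rises to a double bond, and C9-O3 drops to a single bond. At the saddle point the reacting atoms form a ring of six atoms.

How high would the barrier be? The forecaster reasoned that the hydrazine nitrogen next to C6 should make the transfer cheaper than from a plain alkyl carbon. It expected a cost all the same, since both partners would have to bend into the ring and two bonds would have to stretch at once.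

Where would H6 sit? The forecaster expected H6 to remain closer to C6 than to C9. How would the transition state look as a whole? The forecaster assumed that the step would release some energy and that the ring would keep the changes even, so it guessed a central transition state.

The energies are electronic energies at B3LYP-D3/TZVP in the gas phase, each side as the set optimised it, each molecule on its own: the energies and the saddle point come from the RGD1 data set, which assigned the saddle point to this reaction with a trained classifier and reports no path followed from it at a DFT level. Ours are the bond orders (Wiberg, IAO basis) and the IAO charges, at B3LYP-D3(BJ)/def2-SVP on the set's geometries.

What is the geometry around H6? The optimised saddle point has a C9-H6 distance of 1.32 Å at the transition state. For this forming bond, the forecast of 1.45 Å for C9-H6 came out 0.13 Å too long, which counts as a hit. On the donor side the same structure shows a C6-H6 distance of 1.48 Å. The forecast of 1.32 Å for C6-H6 came out 0.16 Å too short. The guess that H6 would remain closer to C6 than to C9 does not hold.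

And the other hydrogen? Around H4 the structure has an O3-H4 distance of 1.71 Å and an N4-H4 distance of 1.05 Å.

What do the energies come to? For the two sides, the calculation finds a reaction energy of -9.9 kcal/mol. The way back has a reverse barrier of 27.2 kcal/mol above the separate products. In the forward direction there is a 17.2 kcal/mol barrier above the separate reactants. Concerning this height, the blind forecast of 25.0 kcal/mol for the barrier came out 7.8 kcal/mol too high.

How far has each bond come in bond order? For the two bonds to H6: C9-H6 has made 56% of its change in bond order at the transition state, and C6-H6 has made 60% of its change in bond order. For the two bonds to H4: O3-H4 has made 14% of its change in bond order, and N4-H4 has made 16% of its change in bond order. C9-H6 is further along than O3-H4 at the transition state, and C6-H6 is further along than N4-H4 at the transition state. The four forming and breaking bonds have made 37% of their change in bond order on average at the transition state. As to the look of the saddle point, the blind forecast that the transition state would be central does not hold: the saddle point is early.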